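Which bonds have to be made and broken to pass from one side to the other of `C[N+:6]([C-:4](OC(F)(F)F)[CH:1]=[CH2:2])=[CH2:7]>>C[N:6]1[C:4](OC(F)(F)F)=[CH:1][CH2:2][CH2:7]1`?

The step drawn here, read from left to right, is a 1,5-electrocyclisation of a C-vinyl azomethine ylide.

C7-C2 forms as the one new bond, joining the two methylene ends, and no bond is lost outright. N6-C7 drops to a single bond. C1-C2 drops to a single bond. C4-C1 rises to a double bond.

What is the molecule on the left? It is an open chain with a formal positive charge on N6 and a formal negative charge on C4. N6 carries a methyl group and is double-bonded to C7. C4, bonded to N6, carries a trifluoromethoxy group through its oxygen, and also the vinyl group made up of C1 and C2.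

What is the molecule on the right? It is a neutral ring of five atoms, one nitrogen and four carbons, running N6, C4, C1, C2, C7 and back to N6. The double bond of the ring lies between C4 and C1, and C4 holds both N6 and the oxygen of the trifluoromethoxy group.

What sits at the atoms that join? C7 and C2 each carry two hydrogens and no other group.

The comparison is of electronic energies in the gas phase; by reaction energy is meant the difference between the reactant and the product, each at its lowest located minimum; both levels are run on one set of geometries, from B3LYP-D3(BJ)/def2-SVP.

The reaction energy of this step is -38.6 kcal/mol at B3LYP-D3(BJ)/def2-SVP, -46.8 kcal/mol at ωB97M-V/def2-TZVP, a shift of -8.2 kcal/mol.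

Among the 124 steps counted for this class, the shift has its median at -6.4 kcal/mol; -8.1 kcal/mol to -3.9 kcal/mol holds eight of ten; this step, one of those counted, lies under that span.

For a further step of this class, its reaction energy at B3LYP-D3(BJ)/def2-SVP less 6.4 kcal/mol stands for the one at ωB97M-V/def2-TZVP, allowing 2.5 kcal/mol, that span's farthest reach from its median; the margin is on the shift between the two levels alone, not on how accurate either level is.

On this step: -38.6 kcal/mol less 6.4 kcal/mol gives -45.0 kcal/mol; at ωB97M-V/def2-TZVP the calculation gives -46.8 kcal/mol, 1.8 kcal/mol away, inside the margin; since the margin is the span's longer side, a step beyond the end nearer the median can still lie inside it.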